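A: In `O=[C:4]1[CH2:2][C:8](C2CC2)(C2CC2)[CH2:3]1>>O=[C:4]=[CH2:2].C1CC1[C:8](C1CC1)=[CH2:3]` the bonds C2-C8 and C3-C4 break, and the ring falls apart into two molecules. C2-C4 rises to a double bond, and C8-C3 rises to a double bond as well.

B: And what is varied?

A: The group on C8. The cyclopropyl member carries two cyclopropyl rings there; the fluoro member, `O=[C:4]1[CH2:2][C:8](F)(F)[CH2:3]1`, carries two fluorine atoms. C8 is itself a reacting atom, one end of C2-C8, the bond that breaks.

B: So the change sits on an atom that gives up a bond, and C3-C4 starts on the neighbour of C8. What does that do to the barrier? And what happens at each transition state?

A: For the energies, what follows is electronic energy at ωB97M-V/def2-TZVP on geometries from B3LYP-D3(BJ)/def2-SVP in the gas phase, with each barrier counted from the reactant at its lowest located minimum, wherever nothing else is named. In the calculation, going from the cyclopropyl member to the fluoro member raises the barrier in electronic energy above the reactant at its lowest located minimum at ωB97M-V/def2-TZVP//B3LYP-D3(BJ)/def2-SVP in the gas phase by 13.8 kcal/mol, from 47.4 kcal/mol to 61.2 kcal/mol.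

B: Then the transition states, one bond at a time.

A: By bond order is meant the Wiberg bond order in the IAO basis, by charge the IAO charge, at B3LYP-D3(BJ)/def2-SVP.

B: Start with C2-C8, at the atom that carries the change. How far has it come in each member?

A: The two members are about the same in the share of its change in bond order that C2-C8 has made, the charge on C2 and the charge on C4, all at the transition state.

B: And inside each member, which of the two breaking bonds has come further?

A: At the transition state of the cyclopropyl member, C2-C8 is further along than C3-C4, and at the transition state of the fluoro member, C3-C4 is less advanced than C2-C8.

B: Now C3-C4, the bond on the neighbour of C8. How far has it come across the pair?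

A: In the calculation, the share of its change in bond order that C3-C4 has made at the transition state of the cyclopropyl member, 26%, is smaller than that at the transition state of the fluoro member, 34%.

B: Where on the path do the transition states stand?

A: The transition state is central in both members.

B: Where does the step end, once the two molecules have separated?

A: At that end of the step, the reaction energy in electronic energy between the separate, relaxed molecules of the two sides at ωB97M-V/def2-TZVP//B3LYP-D3(BJ)/def2-SVP in the gas phase for the fluoro member, 30.4 kcal/mol, is higher than that for the cyclopropyl member, 25.7 kcal/mol.

B: And the two barriers on the geometry method alone?

A: The barrier in electronic energy above the reactant at its lowest located minimum at B3LYP-D3(BJ)/def2-SVP in the gas phase for the fluoro member, 54.7 kcal/mol, is higher than that for the cyclopropyl member, 40.2 kcal/mol.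

B: Now the charges, at the atom that carries the change.

A: The charge on C8 at the transition state of the fluoro member, 0.64 e, is more positive than that at the transition state of the cyclopropyl member, 0.15 e.

B: And at C3, the methylene carbon bonded to C8?

A: There, the charge on C3 at the transition state of the cyclopropyl member, -0.30 e, is more positive than that at the transition state of the fluoro member, -0.37 e.

B: Does the charge on C3 go along with the barrier here?

A: In this pair the lower barrier in electronic energy above the reactant at its lowest located minimum at ωB97M-V/def2-TZVP//B3LYP-D3(BJ)/def2-SVP in the gas phase goes with the less negative charge on C3 at the transition state.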